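Two bonds are at stake in `c1[n:9]cc(F)cc1C1CCN(C(CCC(F)(F)F)=O)CC1.C(=C)[CH2:4][Br:1]>>FC(F)(F)CCC(=O)N1CCC(CC1)c1c[n+:9](cc(c1)F)[CH2:4]C=C.[Br-:1]`: N9-C4 forms and C4-Br1 breaks. In kind, the step is an SN2 attack on an alkyl halide by a pyridine-type ring nitrogen. In the substrate, N9 is the ring nitrogen of a fluorinated heteroarene, and the amide group and the trifluoromethyl group lie beyond a saturated ring attached to that heteroarene. In the allyl bromide, C4 is the methylene carbon that bears Br1, next to the carbon-carbon double bond. In the products, N9 carries C4 and a formal positive charge, and Br1 is a bromide anion, so two neutral reactants give a pair of oppositely charged species.

How high does the saddle point between these two sides lie? Is that height one number, or does it depend on the kind of energy quoted and on the zero of the count? A height needs a convention: gas-phase electronic energy is meant, measured from the separate molecules, except where stated. Both energies and geometries were produced by OrbMol v2, which is a neural network potential. On that convention this step has a barrier that comes to 27.4 kcal/mol above the separate molecules, in electronic energy. One initial conformer lies behind the barrier.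

The next kind of energy on hand is free energy, with its low modes treated after Grimme. That treatment counts each vibration as something between an oscillator and a free rotor, and the softer the vibration, the closer to the rotor. Free energy (298 K, 1 atm, low modes after Grimme) in place of electronic energy raises the barrier measured from the separate molecules by 14.0 kcal/mol. The same saddle point carries a barrier that comes to 41.4 kcal/mol above the separated molecules, in free energy.

From where is the count made? Two partners offer two zeros. Back in electronic energy, the saddle point carries a barrier that comes to 30.7 kcal/mol above the complex of both partners, in electronic energy. Counting from the complex of the two partners instead of the isolated molecules puts 3.3 kcal/mol on the electronic barrier. In free energy, the step on this second zero has a barrier that comes to 33.1 kcal/mol above the partners' complex, in free energy. The potential was trained to match ωB97M-V with def2-TZVPD.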